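For the bonds that have to be made and broken here, take the reaction as drawn, `CC(C)(C)[C:1]1=[CH:6][C@@H:5]2[O:4][C:9](=O)[C@@:11]1(Cl)[CH:3]=[CH:10]2>>O=[C:9]=[O:4].CC(C)(C)[c:1]1[c:11](Cl)[cH:3][cH:10][cH:5][cH:6]1`. Which bonds have to go? C11-C9 breaks, and C5-O4 breaks. Which new bonds have to be made? None: this step joins no atoms that were apart, and every other change is a change of bond order.

Now trace the reactant with me. C5 and C11 are the two bridgeheads of a bicycle, and three bridges run between them. One bridge is C6 and C1, joined by a double bond, with the tert-butyl group on C1. A second bridge is C10 and C3, also joined by a double bond. The third bridge is O4 and C9, and C9 carries a carbonyl oxygen, so that bridge is a ring ester. C11 also bears the chlorine, and C5 bears a hydrogen.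

What do you get if you cut the third bridge at both of its ends? C11-C9 and C5-O4 are exactly those two ends. The bridge leaves as a separate molecule: O4 and C9 with the carbonyl oxygen make carbon dioxide, and O4-C9 rises to a double bond. What remains? Count around it: C1, C6, C5, C10, C3, C11, a ring of six carbons that is already there in the reactant. That ring is the ring of the product, with the tert-butyl group on C1 and the chlorine on the neighbouring C11. Take its bonds one at a time. C11-C3, C11-C1, C10-C5 and C5-C6 are drawn single in the reactant, and each gains double-bond character. C3-C10 and C1-C6 are the two double bonds of the reactant, and in the product they are ring bonds like the other four.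

How high is the barrier to all of this?

Energies are electronic, at B3LYP-D3(BJ)/def2-SVP; the barrier is counted from the minimum at the reactant end of the path; each number in a solvent rests on single points at the gas-phase geometries and is set against the gas phase; 0.5 kcal/mol or less counts as about the same. The calculation finds a barrier of 13.6 kcal/mol in the gas phase for this step. With the conductor-like model, acetonitrile lowers the barrier by 0.8 kcal/mol; toluene lowers it by 0.4 kcal/mol: the second counts as about the same as in the gas phase. With SMD, acetonitrile lowers the barrier by 0.6 kcal/mol; toluene lowers it by 0.3 kcal/mol: the second counts as about the same as in the gas phase. For each solvent the two continuum models, the conductor-like one and SMD, give barriers within 0.5 kcal/mol of each other. Charges are IAO charges. The labelled atoms are C1, C3, C5, C6, C9, C10, C11 and O4, the ring atoms of the bicycle as drawn: at them C11-C9 and C5-O4 break, O4-C9 rises to a double bond, C11-C3, C11-C1, C10-C5 and C5-C6 gain double-bond character, and C3-C10 and C1-C6 go from drawn double bonds to ring bonds of the product. The labelled atoms bear about as much charge, whatever its sign, at the transition state as at the reactant end of the path. Take 100 steps computed alike whose labelled atoms bear about as much charge, signs aside, at the transition state: acetonitrile in the conductor-like model lowers the barrier in 51 of them, leaves it about the same in 33 and raises it in 16; this step is among the 51 with the lower barrier; in SMD acetonitrile lowers this step's barrier.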